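`[CH:2]#[N+:3][O-:5].CC[C:9](C(C)(C)C)=[S:1]`

On the left, C2 of the nitrile oxide `[CH:2]#[N+:3][O-:5]` carries one hydrogen, and its other neighbour, N3, bears the formal plus charge, with O5 next to it bearing the formal minus. The second molecule is `CC[C:9](C(C)(C)C)=[S:1]`, a thiocarbonyl compound: C9 is double-bonded to S1 and carries an ethyl group and a tert-butyl group. On the right stands `CC[C@:9]1(C(C)(C)C)[O:5][N:3]=[CH:2][S:1]1`.

The step drawn here, read from left to right, is a 1,3-dipolar cycloaddition of a nitrile oxide to a thiocarbonyl group.

The product is a five-membered ring made up of C9, O5, N3, C2 and S1, with no formal charge on any atom. Two bonds are new on the product side. C2-S1 forms between the hydrogen-bearing carbon of the nitrile oxide and the sulfur of the thiocarbonyl group. O5-C9 forms between the oxygen of the nitrile oxide and the thiocarbonyl carbon. S1-C9 drops to a single bond. C2-N3 is a triple bond on the left and a double bond on the right. No atom leaves its partner, and no link between two atoms is gone altogether. C9 now has four different substituents, and the product is drawn as a single mirror-image form at that centre.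

Only the level of the energy changes: the geometries are those of B3LYP-D3(BJ)/def2-SVP; the energies are electronic, in the gas phase; by reaction energy is meant the difference between the separate, relaxed molecules of the two sides.

For this step the calculation gives a reaction energy of -42.5 kcal/mol at B3LYP-D3(BJ)/def2-SVP and of -39.6 kcal/mol at B3LYP-D3(BJ)/def2-TZVP; the shift is +2.9 kcal/mol.

Over 71 counted steps of this class, the shift has its median at +2.3 kcal/mol; +1.0 kcal/mol to +3.2 kcal/mol holds eight of ten; this step is among those counted and lies inside that span.

For a further step in this class, its reaction energy at B3LYP-D3(BJ)/def2-SVP plus 2.3 kcal/mol stands for the one at B3LYP-D3(BJ)/def2-TZVP, give or take 1.3 kcal/mol, as far as that span reaches from the median; the margin is on the shift between the two levels alone, not on how accurate either level is.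

Applied to this step, the rule turns -42.5 kcal/mol into -40.2 kcal/mol (plus 2.3 kcal/mol); the value computed at B3LYP-D3(BJ)/def2-TZVP is -39.6 kcal/mol, 0.6 kcal/mol away, inside the margin.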